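I begin with the groups beside the moving part, and this drawing holds them: `Clc1ccc(-n2c(cc(CN[CH2:5][CH:7]3[CH2:2][CH2:1][CH2:3][CH2:4][CH2:6]3)c2C)C)cc1`. C5 is a methylene link on C7. An amine nitrogen follows it, then another methylene, then a pyrrole ring carrying methyl groups. The pyrrole nitrogen bears a chlorophenyl ring. I trace the moving ring from C7 through C6, C4, C3 and C1 to C2, and C2 bonds back to C7. The motion is a cyclohexane ring moving out of its chair. I place the chain before anything else. C5 on C7 is equatorial in the starting chair. The source of energies and structures is OrbMol v2 (a neural network potential).

The forecaster saw ring atoms that carried only hydrogens, apart from the single side chain at C7, and took the energy profile of parent cyclohexane as the starting point. The start looked like a clean reference, with no crowding around the chain. Torsions had to pass through near-eclipsed values, but the forecaster reasoned that the ring could flatten away from C7, and only a small addition to the parent barrier seemed due. In the end form, the forecaster judged that the chain could find a comfortable position at very little cost. The amine nitrogen, the pyrrole and the chlorophenyl ring were taken as spectators, too far off to do more than shift the energies slightly through weak contact with the flexible chain. The forecast therefore put the end point near the parent value and the barrier just above it.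

Now I open the calculation and read the shapes. From the chair the ring goes over to a twist-boat. At the saddle point the ring's puckering amplitude comes to 0.58 Å; it is 0.57 Å in the chair and 0.79 Å in the twist-boat. Counting starts at the starting form, with gas-phase electronic energy. The ring crosses an 11.5 kcal/mol barrier. The path was followed from one initial conformer. The guess for the barrier, 10.8 kcal/mol, ended up 0.7 kcal/mol too low. I turn to the end of the step. The step ends 5.9 kcal/mol above its start. The guess of 5.9 kcal/mol for end minus start met the computed value. The twist-boat faces a barrier of 5.6 kcal/mol for the way back. The potential approximates ωB97M-V with def2-TZVPD. Last, I place this step in the whole path. This is the first leg of a ring inversion; the way on to the other chair was not computed.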